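Which end of this alkene stands closer to the furan at the transition state?

The step as drawn is `c1ccccc1S(=O)(/[CH:7]=[CH:4]/[C@@H](NC(=O)c1c(ncn1C)C)CCc1ccccc1)=O.[cH:5]1[cH:1][cH:8]o[cH:3]1>>N([C@H]([C@@H:4]1[C@@H:8]2[CH:1]=[CH:5][C@@H:3](O2)[C@H:7]1S(=O)(c1ccccc1)=O)CCc1ccccc1)C(=O)c1c(ncn1C)C`

The reaction is a Diels-Alder reaction.

What has to change between the two sides? Two bonds form, C4-C8 and C7-C3. They join the alkene carbons C4 and C7 of the substrate to C8 and C3, the two furan carbons attached to the ring oxygen. Between reactants and product, C4-C7 becomes single. In the furan ring, C8-C1 and C5-C3 each drop to a single bond, and C1-C5 turns into a double bond. The ring oxygen stays bonded to C8 and C3.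

What sits on the reacting atoms? C7 carries one hydrogen and the phenylsulfonyl group. C4 carries one hydrogen and a carbon that holds the amide nitrogen and a chain ending in a phenyl ring. C8 and C3 each carry one hydrogen. As drawn, the two ends of the alkene differ and the two ends of the furan are alike. The source of energies and structures is a neural network potential, OrbMol v2. The potential aims to copy ωB97M-V with def2-TZVPD. A small network trained on related steps at the potential's target DFT level corrected geometries and energies alike.

Does that difference show in the two new bonds? On the terms used here, the charges and the Wiberg bond orders stem from GFN2-xTB. C4-C8 at the transition state, 2.01 Å, is shorter than C7-C3, 2.22 Å. The transition state gives the new bonds C4-C8 with a bond order of 0.44 in the transition structure and C7-C3 with a bond order of 0.32.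

What of the bonds that change their order? The old alkene bond appears as C4-C7 with a bond order of 1.45. Around the furan ring the computation finds C8-C1 with a bond order of 1.27, C1-C5 with a bond order of 1.57 and C5-C3 with a bond order of 1.31.

Which partner supplies electrons to the other? The furan has given up electron density at the transition state, and the substrate has taken up electron density at the saddle point.

How high is the step, and where does it finish? Numbers mean gas-phase electronic energy, counted from the complex of the two partners. The calculation finds a barrier that comes to 23.2 kcal/mol. Only one starting conformer and arrangement of the partners was followed.

The step as a whole has a -5.5 kcal/mol reaction energy, between the two end minima. The sulfonyl group on the alkene lies away from the diene (exo), and the other approach is not told here.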